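Question: how does `O=[N:4][O:8][N:6](O)[OH:2]` split into two molecules of `O=NO`, and where on the path does each bond change?

The bonds that change lie in a ring of four atoms: N4, O8, N6 and O2. In the labelled reactant `O=[N:4][O:8][N:6](O)[OH:2]`, three sides of this ring are already there. N4 is bonded to O8, O8 is bonded to N6, and N6 carries the hydroxyl oxygen O2. The fourth side, between O2 and N4, is open. N4 also carries a terminal oxygen by a double bond, and N6 carries a second hydroxyl group; both stay where they are.

The whole change is `O=[N:4][O:8][N:6](O)[OH:2]>>O[N:6]=[O:8].O=[N:4][OH:2]`. O2-N4 forms, so the hydroxyl group of O2 moves from N6 to N4. O8-N4 breaks and N6-O2 breaks. N6-O8, drawn single in the reactant, rises to a double bond in the product `O[N:6]=[O:8]`. The other fragment is `O=[N:4][OH:2]`, in which N4 keeps its terminal oxygen and now holds the hydroxyl group. Both fragments have the same plain structure.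

Three things are open. Where do the atoms of the ring stand at the start of the stretch in which the bonds change? Where on that stretch does the transition state lie, and how do the three bonds stand there? How high is the barrier?

Two conventions come before the numbers. On the energies, unless something else is named, an energy here is an electronic energy at B3LYP-D3(BJ)/def2-SVP in the gas phase, and a barrier is counted from the minimum at the reactant end of the path. On the bonds, by bond order is meant the Wiberg bond order in the IAO basis.

Look at the reactant end of the ring, at the open side between O2 and N4 and at the two bonds that are to go. In the calculation, at 1% of the stretch of the path in which the bonds change the electronic energy at B3LYP-D3(BJ)/def2-SVP in the gas phase is 2.0 kcal/mol above the minimum at the reactant end of the path, with O2-N4 at 2.58 Å (bond order 0.02), O8-N4 at 1.62 Å (0.76), N6-O2 at 1.41 Å (0.97).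

Next, look for the top of the path. According to the computed path, the transition state comes at 57% of the stretch of the path in which the bonds change. Is there anything else on the way, such as a second stage? Here the path has a single stage.

Now the same three distances and bond orders at the top. The optimised saddle point is the point where at 57% of the stretch of the path in which the bonds change the electronic energy at B3LYP-D3(BJ)/def2-SVP in the gas phase is 15.3 kcal/mol above the minimum at the reactant end of the path, with O2-N4 at 2.14 Å (bond order 0.34), O8-N4 at 2.00 Å (0.34), N6-O2 at 1.79 Å (0.56).

How far has the new bond come there against the bond between O8 and N4? By the bond orders, at the transition state, O2-N4 is less advanced than O8-N4. As for the place of the saddle point as a whole, judged by how far the bond changes have come, the transition state is central.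

What remains is the height. The path's own top amounts to a barrier of 15.3 kcal/mol in electronic energy above the minimum at the reactant end of the path at B3LYP-D3(BJ)/def2-SVP in the gas phase. A single-point energy on the same geometries yields a barrier of 24.9 kcal/mol in electronic energy above the minimum at the reactant end of the path at ωB97M-V/def2-TZVP//B3LYP-D3(BJ)/def2-SVP in the gas phase.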